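The question: in the reaction `C[CH:2]([NH:7]O)[CH3:3].[H]/[N:6]=[N:9]/N>>C/[CH:2]=[N:7]/O.N[N:9]([NH2:6])[CH3:3]`, which bonds change, in what order, and over what barrier?

The answer starts at the reactant end, where two partners stand. In `C[CH:2]([CH3:3])[NH:7]O`, C2 carries the methyl carbon C3, a second methyl group and N7, and N7 carries H7 and a hydroxyl group. In `[H]/[N:6]=[N:9]/N`, N6 carries a hydrogen and is double-bonded to N9, and N9 carries an amino group. Comparing the two sides of the drawn reaction, two bonds must form, N6-H7 and C3-N9, and two must break, H7-N7 and C3-C2. C2-N7 rises to a double bond and N9-N6 drops to a single bond. So H7 passes from N7 to N6, and C3 passes from C2 to N9. Of the products, `C/[CH:2]=[N:7]/O` holds C2 and N7 doubly bonded, and `[CH3:3][N:9](N)[NH2:6]` holds N9 with C3, N6 and its amino group. At the transition state the reacting atoms H7, N7, C2, C3, N9 and N6 form a ring of six atoms. What remains open is where that transition state lies, how high it stands, and whether the bonds change together or one after the other.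

The level is B3LYP-D3(BJ)/def2-SVP in the gas phase and the energies are given in electronic energy, unless something else is named; a barrier is counted from the complex of the two partners. Bond orders are Wiberg bond orders in the IAO basis.

Where does the transition state lie? The transition state comes at 45% of the stretch of the path in which the bonds change. How high is it? The calculation gives an 83.5 kcal/mol barrier in electronic energy above the complex of the two partners at B3LYP-D3(BJ)/def2-SVP in the gas phase. Beside it stands a 94.0 kcal/mol barrier in electronic energy above the complex of the two partners at ωB97M-V/def2-TZVP//B3LYP-D3(BJ)/def2-SVP in the gas phase. How far have the bond changes come there? Judged by how far the bond changes have come at the transition state, 64% on average (under 40% early, over 60% late), the transition state is late; the per cent of the stretch says where it lies on the way, which is another measure. And which bonds are further along there? At the transition state, N6-H7 is further along than C3-N9, and at the transition state, C3-N9 is less advanced than C3-C2.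

The path runs in one stage. The atoms to watch next are H7 and C3. 50% into the stretch of the path in which the bonds change, the electronic energy at B3LYP-D3(BJ)/def2-SVP in the gas phase stands at 83.1 kcal/mol above the complex of the two partners; N6-H7 is 1.07 Å long (bond order 0.75), C3-N9 is 2.33 Å long (0.42), H7-N7 is 1.66 Å long (0.16), C3-C2 is 2.43 Å long (0.26).

Do the bonds change together or one after the other? Along the path H7-N7 changes before C3-N9, and along the path C3-C2 changes before C3-N9. Along the path H7-N7 and N6-H7 change together. At what point of the stretch does each new bond reach its midpoint? N6-H7 is half changed at 34% of the stretch of the path in which the bonds change, and C3-N9 is half changed at 57% of that stretch.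

Then C3-N9 and C3-C2 come up again. 100% into the stretch of the path in which the bonds change, the electronic energy at B3LYP-D3(BJ)/def2-SVP in the gas phase stands at 53.5 kcal/mol above the complex of the two partners; N6-H7 is 1.03 Å long (bond order 0.86), C3-N9 is 1.68 Å long (0.91), H7-N7 is 1.88 Å long (0.06), C3-C2 is 2.83 Å long (0.01). At 100% of that stretch the path is not yet at its end: the energy there lies 34.7 kcal/mol above the minimum at the product end of the path. The calculation finds an 18.8 kcal/mol reaction energy in electronic energy between the minima at the two ends of the path at B3LYP-D3(BJ)/def2-SVP in the gas phase.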